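`C=C[C:2](=[O:8])[CH:5](N)[C:7](C)(C)C`

I start with what is drawn. C2 is a carbonyl carbon, double-bonded to O8, and it carries a vinyl group. Next to it sits C5, which carries an amino group, a hydrogen and, through C7, a tert-butyl group. The step is `C=C[C:2](=[O:8])[CH:5](N)[C:7](C)(C)C>>C=C[C:2]1([C:7](C)(C)C)[O:8][CH:5]1N`.

I read off the changes one by one. C7-C2 forms. C5-O8 forms. C7-C5 breaks. C2-O8 drops to a single bond. So the tert-butyl group has moved from C5 to C2, and C2, O8 and C5 now close a three-membered ring.

At the saddle point the reacting atoms form a ring of four atoms. That saddle point and the minima on both sides were optimised at B3LYP-D3(BJ)/def2-SVP. Every other level I use is a single point on those geometries.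

Now the open questions. How high is the barrier for this step? What does the reaction energy come to? How far do these numbers differ from level to level?

Barriers are counted from the minimum at the reactant end of the path; unless something else is named they are given in electronic energy, in the gas phase, at B3LYP-D3(BJ)/def2-SVP.

I begin with the level of the geometry. The calculation finds a 56.3 kcal/mol barrier in electronic energy above the minimum at the reactant end of the path at B3LYP-D3(BJ)/def2-SVP in the gas phase. For the two ends I have a reaction energy in electronic energy between the minima at the two ends of the path at B3LYP-D3(BJ)/def2-SVP in the gas phase that comes to 15.9 kcal/mol.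

Next I take B3LYP/def2-SVP. Here the step has a 57.2 kcal/mol barrier in electronic energy above the minimum at the reactant end of the path at B3LYP/def2-SVP//B3LYP-D3(BJ)/def2-SVP in the gas phase. Beside it stands a reaction energy in electronic energy between the minima at the two ends of the path at B3LYP/def2-SVP//B3LYP-D3(BJ)/def2-SVP in the gas phase that comes to 15.3 kcal/mol. Set against B3LYP-D3(BJ)/def2-SVP, B3LYP/def2-SVP//B3LYP-D3(BJ)/def2-SVP moves the barrier, counted from the minimum at the reactant end of the path, by 0.9 kcal/mol, which counts as about the same, both in electronic energy in the gas phase.

I move on to another level. What does it give for the same saddle point? I get a 56.8 kcal/mol barrier in electronic energy above the minimum at the reactant end of the path at M06-2X/def2-TZVP//B3LYP-D3(BJ)/def2-SVP in the gas phase. The two ends give a reaction energy in electronic energy between the minima at the two ends of the path at M06-2X/def2-TZVP//B3LYP-D3(BJ)/def2-SVP in the gas phase that comes to 10.3 kcal/mol. Set against B3LYP-D3(BJ)/def2-SVP, M06-2X/def2-TZVP//B3LYP-D3(BJ)/def2-SVP moves the barrier, counted from the minimum at the reactant end of the path, by 0.6 kcal/mol, which counts as about the same, both in electronic energy in the gas phase.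

One level remains. The same geometries now yield a 57.6 kcal/mol barrier in electronic energy above the minimum at the reactant end of the path at ωB97M-V/def2-TZVP//B3LYP-D3(BJ)/def2-SVP in the gas phase. For the ends I note a reaction energy in electronic energy between the minima at the two ends of the path at ωB97M-V/def2-TZVP//B3LYP-D3(BJ)/def2-SVP in the gas phase that comes to 11.9 kcal/mol. Set against B3LYP-D3(BJ)/def2-SVP, ωB97M-V/def2-TZVP//B3LYP-D3(BJ)/def2-SVP raises the barrier, counted from the minimum at the reactant end of the path, by 1.4 kcal/mol, both in electronic energy in the gas phase.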